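`CC(C)C[C:4](/[CH:3]=[N:5]/C)=[C:9](\C)[CH3:1]`

A methyl group on N5 and an isobutyl group on C4 stand next to the reacting atoms in `CC(C)C[C:4](/[CH:3]=[N:5]/C)=[C:9](\C)[CH3:1]>>CC(C)C/[C:4](=[CH:3]/[NH:5]C)[C:9](C)=[CH2:1]`. The reactant is an aldimine whose imine carbon C3 carries a hydrogen and is joined to C4 of a carbon-carbon double bond. C4 bears the isobutyl group; the other alkene carbon, C9, bears two methyl groups, and one of these has C1 as its carbon, the atom that holds the migrating hydrogen H1. H1 moves from C1 to N5, the two ends of the five-atom chain N5, C3, C4, C9, C1: the H1-C1 bond breaks and the H1-N5 bond forms. In the same step, C1-C9 and C4-C3 each rise to a double bond, while C9-C4 and C3-N5 each drop to a single bond. The product is a dienamine in which N5 bears the former H1 as well as its methyl group and C1 is a methylene end.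

The numbers of 38 reactions of our own computing, each, as drawn, a [1,5] sigmatropic shift of hydrogen from a methyl group, cis to the imine carbon and facing the lone pair of nitrogen, to the nitrogen of a 1-azadiene, giving a dienamine, stand together on a card (a summary in numbers, counted over reactions of one class) of this reaction's class; these reactions all start from an aldimine of 3-methylbut-2-enal with a carbon group on nitrogen or an N-methyl aldimine of a 2-substituted 3-methylbut-2-enal. Measured from the minimum at the reactant end of the path, every barrier here is an electronic energy at ωB97M-V/def2-TZVP//B3LYP-D3(BJ)/def2-SVP in the gas phase. The barriers on the card centre on a median of 28.9 kcal/mol and, for eight of ten, stay between 28.1 kcal/mol and 29.5 kcal/mol. Tried on its own members, each left out in turn, the median of the others misses the calculated barrier by 0.5 kcal/mol on the mean; 100% of these estimates lie within two kcal/mol. The card's estimate for this reaction, made without it, comes to 28.9 kcal/mol. This reaction's calculated barrier is 29.0 kcal/mol. Held against the range that eight in ten of the card's barriers fill, this barrier lies inside it. The estimate missed by 0.1 kcal/mol, too low; that is smaller than the card's mean error of 0.5 kcal/mol. At the saddle point, eight of ten of the card's reactions show H1-N5 at 1.31 Å to 1.33 Å; estimate 1.32 Å, calculation 1.31 Å; eight of ten of the card's reactions show H1-C1 at 1.39 Å to 1.41 Å; estimate 1.40 Å, calculation 1.40 Å.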